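What can be read off the drawing before any energy is named? The reaction as drawn is `[CH2:9]=[NH+:7][CH2-:8].COC(=O)C[C:5]#[C:4]C>>COC(=O)C[C:5]1=[C:4](C)[CH2:9][NH:7][CH2:8]1`. The ylide `[CH2:9]=[NH+:7][CH2-:8]` meets the alkyne `C[C:4]#[C:5]CC(=O)OC`, and C9-C4 and C8-C5 form. C4 carries a plain methyl group. C5 carries a methylene, and on that methylene stands the ester group. The second alkyne, `C[C:4]#[C:5]CC#N`, has the cyano group at that place. The change therefore belongs to the group on C5, an atom that gains a bond, while the ester or cyano group itself stands one saturated carbon away from it. The product of the (methoxycarbonyl)methyl member, `COC(=O)CC1=C(C)CNC1`, holds a ring of five atoms.

What should this change do to the barrier? The forecaster reasoned that the cyano group would be the stronger inductive pull on the alkyne, and that this would argue for a slightly lower barrier in the cyanomethyl member. It also reasoned that the ester oxygen would be the better acceptor for the hydrogen on the ylide nitrogen, and that this would favour the (methoxycarbonyl)methyl member by a comparable amount. The forecaster concluded that the two effects would nearly cancel and that the two barriers would come out about the same.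

What follows is electronic energy at ωB97M-V/def2-TZVP on geometries from B3LYP-D3(BJ)/def2-SVP in the gas phase, with each barrier counted from the separated molecules, wherever nothing else is named. The blind forecast that the two barriers would come out about the same does not hold: the barrier in electronic energy above the separated molecules at ωB97M-V/def2-TZVP//B3LYP-D3(BJ)/def2-SVP in the gas phase for the cyanomethyl member, 0.8 kcal/mol, is lower than that for the (methoxycarbonyl)methyl member, 3.3 kcal/mol.

How far apart do the two members stand? The barrier in electronic energy above the separated molecules at ωB97M-V/def2-TZVP//B3LYP-D3(BJ)/def2-SVP in the gas phase of the (methoxycarbonyl)methyl member lies 2.5 kcal/mol above that of the cyanomethyl member. On the size of that gap, the blind forecast of 0.6 kcal/mol for the gap between the two barriers in electronic energy above the separated molecules at ωB97M-V/def2-TZVP//B3LYP-D3(BJ)/def2-SVP in the gas phase came out 1.9 kcal/mol too small.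

What has to be known next is what each transition state looks like, bond by bond. By bond order is meant the Wiberg bond order in the IAO basis, at B3LYP-D3(BJ)/def2-SVP. The bond to ask about is C8-C5, which closes on the atom bearing the changed group. The optimised structures show a C8-C5 distance of 2.50 Å at the transition state of the cyanomethyl member, beside a C8-C5 distance of 2.53 Å at the transition state of the (methoxycarbonyl)methyl member.

Does C9-C4, on the atom with the methyl group, tell the two apart, and how evenly do the bonds form? The two members are about the same in the C9-C4 distance, the mean share of their change in bond order that the two forming bonds have made and the synchronicity, all at the transition state.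

Within each member, how do the two distances compare? C9-C4 at the transition state of the cyanomethyl member, 2.52 Å, and C8-C5, 2.50 Å, are about the same, and C8-C5 and C9-C4 are about equally far along at the transition state of the cyanomethyl member. C9-C4 at the transition state of the (methoxycarbonyl)methyl member, 2.52 Å, and C8-C5, 2.53 Å, are about the same, and C9-C4 and C8-C5 are about equally far along at the transition state of the (methoxycarbonyl)methyl member.

Where along the path do the two saddle points stand? The transition state is early in both members.

Where does the step end? The reaction energy in electronic energy between the separate, relaxed molecules of the two sides at ωB97M-V/def2-TZVP//B3LYP-D3(BJ)/def2-SVP in the gas phase for the cyanomethyl member, -88.5 kcal/mol, and that for the (methoxycarbonyl)methyl member, -87.6 kcal/mol, are about the same.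

And where do the two barriers stand in the geometry calculation itself? The barrier in electronic energy above the separated molecules at B3LYP-D3(BJ)/def2-SVP in the gas phase for the cyanomethyl member, -1.3 kcal/mol, is lower than that for the (methoxycarbonyl)methyl member, 1.5 kcal/mol.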